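What the forecaster could see: the structures, the bonds that change, the level, the medium and the question asked. What it could not see: any number from the calculation. Notes to self on how that went.

The step as drawn: `C[Si:4]C.C[SiH:5](C)C>>C[SiH:4](C)[Si:5](C)(C)C`. The step drawn here, read from left to right, is an insertion of a silylene into the Si-H bond of a hydrosilane. Partner A is `C[Si:4]C`, which bears Si4, and partner B is `C[SiH:5](C)C`, which bears Si5 and H5.

Reading the drawing: Si4 has two neighbours, both methyl carbons. Si5 has four, three methyl carbons and H5. On the product side Si4 has four neighbours: two methyl carbons, Si5 and the former H5. Si5 keeps its three methyl groups. So Si4-Si5 forms, Si4-H5 forms and Si5-H5 breaks, all in the same step.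

The forecaster pictured Si4 as a divalent center with a lone pair and an empty p orbital. It reasoned that this orbital would draw electron density out of the Si5-H5 bond, and that H5 would begin to bridge Si4 and Si5. The forecaster thought the orbital a very strong acceptor and the Si5-H5 bond polarizable, so that stage should cost almost nothing. The forecaster argued that two strong bonds would replace one and that Si4 would become tetravalent. A strongly exothermic step should result, with a transition state close to the reactants. The forecaster concluded that the transition state would be clearly early. The barrier above the separated molecules should be very small in electronic energy. Si5-H5 should be stretched only modestly from its normal length at the saddle point, and Si4-H5 should still be long.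

On to the calculation, geometry before energies. Start with the bond that has to break. Partner B enters with an Si5-H5 distance of 1.53 Å at the reactant end of the path, and the optimised saddle point has an Si5-H5 distance of 1.69 Å at the transition state. The forecast of 1.56 Å for Si5-H5 was 0.13 Å too short.

Now the other side of H5. The product settles at an Si4-H5 distance of 1.50 Å at the product end of the path, and the saddle point has an Si4-H5 distance of 1.70 Å at the transition state. For this contact, the forecast of 1.78 Å for Si4-H5 was 0.08 Å too long, which counts as a hit. Worth writing down for the hydrogen's position: Si4-H5 at the transition state, 1.70 Å, and Si5-H5, 1.69 Å, are about the same.

The third changing bond comes in with an Si4-Si5 distance of 2.48 Å at the transition state, against an Si4-Si5 distance of 2.35 Å at the product end of the path.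

Lengths alone leave open how far each bond has come, so bond orders are next. By bond order is meant the Wiberg bond order in the IAO basis, by charge the IAO charge, at B3LYP-D3(BJ)/def2-SVP. In the saddle-point structure the three bonds carry an Si4-Si5 bond order of 0.54 at the transition state, an Si4-H5 bond order of 0.53 and an Si5-H5 bond order of 0.41.

How far along is that? Si4-Si5 stands at 51% of its change in bond order, and Si4-H5 stands at 43% of its change in bond order. For the breaking bond, Si5-H5 stands at 41% of its change in bond order. At the transition state, Si4-H5 and Si5-H5 are about equally far along. Over the whole set, the three forming and breaking bonds have made 45% of their change in bond order on average at the transition state. The blind forecast that the transition state would be early does not hold: the saddle point is central.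

Between the two molecules, partner A has taken up 0.14 e of charge at the transition state, and partner B has given up 0.14 e of charge at the transition state.

Energies now. Barriers are counted from the separated molecules; unless something else is named they are given in electronic energy, in the gas phase, at ωB97M-V/def2-TZVP//B3LYP-D3(BJ)/def2-SVP.

What does it cost to bend each molecule into its saddle-point shape? Partner A needs 1.9 kcal/mol of electronic energy to distort partner A into its transition-state shape at B3LYP-D3(BJ)/def2-SVP in the gas phase. Partner B needs 16.3 kcal/mol of electronic energy to distort partner B into its transition-state shape at B3LYP-D3(BJ)/def2-SVP in the gas phase. Against those costs stands an electronic interaction energy of -24.4 kcal/mol between the two distorted partners at the transition state at B3LYP-D3(BJ)/def2-SVP in the gas phase.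

For the step from end to end, the calculation arrives at a reaction energy of -51.3 kcal/mol in electronic energy between the separate, relaxed molecules of the two sides at ωB97M-V/def2-TZVP//B3LYP-D3(BJ)/def2-SVP in the gas phase.

Then the height of the saddle point, which has two reference points. From the bound pair there is a barrier in electronic energy above the complex of the two partners at ωB97M-V/def2-TZVP//B3LYP-D3(BJ)/def2-SVP in the gas phase that comes to 2.0 kcal/mol. Next comes a barrier in electronic energy above the separated molecules at ωB97M-V/def2-TZVP//B3LYP-D3(BJ)/def2-SVP in the gas phase that comes to -6.2 kcal/mol. The blind forecast of 3.0 kcal/mol for the barrier in electronic energy above the separated molecules at ωB97M-V/def2-TZVP//B3LYP-D3(BJ)/def2-SVP in the gas phase was 9.2 kcal/mol too high. The separated molecules first bind to a complex that lies 8.2 kcal/mol below them; the saddle point lies above that complex and below the separated molecules: hence the minus sign.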